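`COC(=O)C[N-:7]/[N+:2](C)=[N:1]/C.Cl[C:8]#[CH:9]`

As drawn, a methyl group sits on N1 and another on N2, a methylene carrying a methyl ester sits on N7, a chlorine sits on C8 and a hydrogen sits on C9: `COC(=O)C[N-:7]/[N+:2](C)=[N:1]/C.Cl[C:8]#[CH:9]>>COC(=O)C[N:7]1[N:2](C)[N:1](C)[CH:9]=[C:8]1Cl`. The step drawn here, read from left to right, is a 1,3-dipolar cycloaddition of an azimine to an alkyne.

The azimine on the left is an open chain of three nitrogens, N7, N2 and N1, with N2 in the middle. It bears a formal negative charge at N7 and a formal positive charge at N2, and N1-N2 is drawn as a double bond. The alkyne is a two-carbon molecule whose C9-C8 is drawn as a triple bond, with the chlorine at one end and the hydrogen at the other. The product is a single neutral molecule, a five-membered ring in which the two carbons close the chain of nitrogens. Two bonds form and none breaks. N1-C9 is a new bond, joining the terminal nitrogen with its methyl group to the carbon with the hydrogen. N7-C8 is a new bond, joining the nitrogen with the ester side chain to the carbon with the chlorine. N1-N2 drops to a single bond. C9-C8 is a double bond on the product side, and the formal charges of the azimine are gone.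

The two levels differ in how the energy is computed, not in the structures: the geometries are those of B3LYP-D3(BJ)/def2-SVP; the energies are electronic, in the gas phase; a reaction energy is the difference between the separate, relaxed molecules of the two sides. This step's reaction energy is -52.3 kcal/mol at B3LYP/def2-SVP and -59.9 kcal/mol at B3LYP-D3(BJ)/def2-SVP; that is a shift of -7.6 kcal/mol. Within the class, over 413 counted steps, the shift has its median at -8.1 kcal/mol; -9.8 kcal/mol to -6.8 kcal/mol holds eight of ten; among those counted, this step lies inside that span. On a further step of the class, the estimate of the reaction energy at B3LYP-D3(BJ)/def2-SVP is the value at B3LYP/def2-SVP less 8.1 kcal/mol; 1.7 kcal/mol is the margin (how far that span reaches from its median); it is the shift's spread that the margin measures: how near either level comes to the true value is another matter. On this step: -52.3 kcal/mol less 8.1 kcal/mol gives -60.4 kcal/mol; the calculation at B3LYP-D3(BJ)/def2-SVP has -59.9 kcal/mol, a gap of 0.5 kcal/mol, inside the margin. B3LYP-D3(BJ)/def2-SVP puts this step's reaction energy too low: on the same geometries ωB97M-V/def2-TZVP gives -57.8 kcal/mol.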